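Which bonds have to be made and broken in `C/[N+:2]([CH2-:3])=[CH:5]\[C:8](C)=O.c1cc([C:6]#[CH:4])co1>>C[N:2]1[CH2:3][C:6](c2ccoc2)=[CH:4][C@H:5]1[C:8](C)=O`?

The step drawn here, read from left to right, is a 1,3-dipolar cycloaddition of an azomethine ylide to an alkyne. Two bonds have to be made, C5-C4 and C3-C6, and no bond has to be broken outright. Take the azomethine ylide `[CH2-:3]/[N+:2](C)=[CH:5]/[C:8](C)=O` to begin with. N2 carries the positive formal charge, a methyl group, a double bond to C5 and a single bond to C3. C3 is a methylene end with the negative formal charge. C5 bears one hydrogen and an acetyl group, whose carbonyl carbon is C8. The alkyne `[CH:4]#[C:6]c1ccoc1` has its triple bond between C4 and C6. C4 is the terminal carbon and bears one hydrogen, and C6 bears a furan ring. The two new bonds link the ends of the ylide to the two alkyne carbons and close a five-membered ring of N2, C3, C6, C4 and C5 in `C[C:8](=O)[C@@H:5]1[CH:4]=[C:6](c2ccoc2)[CH2:3][N:2]1C`. C4-C6 is a double bond in this ring. N2 has three single bonds and no formal charge, C3 has lost its negative charge, and C5 is a stereocentre.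

The two barriers are taken from the separated molecules; one level serves throughout, B3LYP-D3(BJ)/def2-SVP, for geometries and harmonic frequencies too; free energies are for ideal gases at 1 atm each, 298.15 K; in this class two molecules meet at the saddle point. From electronic to Gibbs free energy a barrier adds three changes: zero-point energy, thermal enthalpy, and entropy times minus the temperature. This step's correction, +12.4 kcal/mol, is the barrier in free energy, 15.5 kcal/mol, less the electronic barrier, 3.1 kcal/mol. At the saddle point the two partners travel and tumble as one body; the free motion that is lost shows in the entropy term, +11.8 kcal/mol by itself. Four in five corrections among 209 counted steps of this class fall between +11.9 kcal/mol and +15.4 kcal/mol; the median is +13.2 kcal/mol; the step told here lies inside that range. The electronic barrier of a further step, raised by 13.2 kcal/mol, estimates the barrier in free energy; the margin, 2.2 kcal/mol, was enough for at least four in five counted steps. Tried on this step: 3.1 kcal/mol and 13.2 kcal/mol add up to 16.3 kcal/mol; the calculation gives 15.5 kcal/mol: 0.8 kcal/mol off, inside the margin.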